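`[CH2:8]=[CH2:3].C=C(C)[C:6](O)([OH:1])[NH:7]C`

Question: how does the amine group pass from the tetrahedral carbon C6 to ethylene, how high is the climb, and what does the saddle point look like?

On seeing the structures, the forecaster thought of a group transfer running through one closed ring of reacting atoms. Partner A is `C=C(C)[C:6](O)([OH:1])[NH:7]C`, which bears O1, H1, C6 and N7, and partner B is `[CH2:8]=[CH2:3]`, which bears C3 and C8. As drawn, the changes are these: C8-H1 forms, C3-N7 forms, H1-O1 breaks and N7-C6 breaks. The labelled reaction is `[CH2:8]=[CH2:3].C=C(C)[C:6](O)([OH:1])[NH:7]C>>C=C(C)[C:6](O)=[O:1].C[NH:7][CH2:3][CH3:8]`. The ring at the transition state has six atoms: O1, H1, C8, C3, N7 and C6.

The forecaster reasoned that the alkene carries no group that would prepare it for attack by a nitrogen lone pair. It reasoned that C3 would become open to attack only while the hydroxyl group hands over H1, and that this hydroxyl group should be a weak acid. The forecaster judged that the second hydroxyl group on C6 and the neighbouring alkene would help the carbonyl group to form, but that they should do nothing much for the price of opening the alkene's pi bond. The forecaster concluded that the barrier should be that of a costly transfer to a plain alkene, whatever push the acid product would give.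

For the geometry, the forecaster pictured all changes as running side by side. The new bond from C3 to N7 was expected to be long yet committed. The bond from N7 to C6 was expected to be stretched noticeably from its normal length. The forecaster assumed that making and cutting of bonds would each stand at about the midpoint, and it thought that the energy release would come mainly once the ring opens. The position of the transition state would then be central.

Now the calculation, beginning with geometry. The nitrogen atom N7 sits between the bond it makes and the bond it gives up. On the side of the alkene, the optimised saddle point has C3-N7 measuring 1.85 Å at the transition state, against C3-N7 measuring 1.46 Å at the product end of the path. The blind forecast of 2.05 Å for C3-N7 at the transition state was 0.20 Å too long. On the side of the tetrahedral carbon, the starting minimum shows N7-C6 measuring 1.44 Å at the reactant end of the path, and the saddle point shows N7-C6 measuring 1.54 Å at the transition state. For this second length, the forecast of 1.95 Å for N7-C6 was 0.41 Å too long.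

The hydrogen atom H1 comes next. The structure has H1-O1 measuring 1.15 Å and C8-H1 measuring 1.49 Å. The saddle point carries a single imaginary frequency of 1005i cm-1. In that vibration, of the stretching of the four forming and breaking bonds in the imaginary mode, C8-H1 makes up 53%, and of the stretching of the four forming and breaking bonds in the imaginary mode, H1-O1 makes up 43%.

The energy can now be asked for. As to conventions, the level is M06-2X/def2-TZVP//B3LYP-D3(BJ)/def2-SVP in the gas phase and the energies are given in electronic energy, unless something else is named; a barrier is counted from the complex of the two partners. The products lie at a reaction energy of -24.7 kcal/mol in electronic energy between the minima at the two ends of the path at M06-2X/def2-TZVP//B3LYP-D3(BJ)/def2-SVP in the gas phase. The climb to the six-membered saddle point comes out as a barrier of 34.0 kcal/mol in electronic energy above the complex of the two partners at M06-2X/def2-TZVP//B3LYP-D3(BJ)/def2-SVP in the gas phase. The blind forecast of 38.0 kcal/mol for the barrier in electronic energy above the complex of the two partners at M06-2X/def2-TZVP//B3LYP-D3(BJ)/def2-SVP in the gas phase was 4.0 kcal/mol too high.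

What remains is how far each bond has come at the top. A word on definitions: the bond orders are of Wiberg's kind, in the IAO basis and the charges are IAO charges, at B3LYP-D3(BJ)/def2-SVP. For the two bonds at nitrogen, C3-N7 has covered 55% of the way to its product bond order at the transition state, while N7-C6 has covered 17% of the way to its product bond order. The guess that all changes would run side by side does not hold for these two bonds: the making of C3-N7 is ahead of the cutting of N7-C6. For the two bonds at hydrogen, C8-H1 has covered 37% of the way to its product bond order, and H1-O1 has covered 39% of the way to its product bond order. Over the whole ring, the four forming and breaking bonds have made 37% of their change in bond order on average. On the place of the saddle point along the path, the blind forecast that the transition state would be central does not hold: this is an early transition state.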